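Student: What happens, atom by atom, in these two rearrangements, and what does the calculation find for each?

Tutor: `C[C:9](N[N:8]=[C:11]=O)=[O:6]>>C[C:9]12N[N:8]1[C:11](=O)[O:6]2` is the first reaction. Four of its atoms carry labels. C9 is the carbonyl carbon of an acetyl group: it holds a methyl group, a double bond to O6, and a single bond to a nitrogen that bears one hydrogen. O6 is that carbonyl oxygen, with C9 for its one neighbour. N8 is the other nitrogen of the chain; it is bonded to the hydrogen-bearing nitrogen on one side and doubly bonded to C11 on the other. C11 is the central carbon of an isocyanate group, doubly bonded to N8 and to an unlabelled terminal oxygen. The whole molecule, `C[C:9](N[N:8]=[C:11]=O)=[O:6]`, is an open chain with an amide end and an isocyanate end, joined through a nitrogen-nitrogen bond.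

Two bonds form. C9-N8 forms between the acetyl carbon and the isocyanate nitrogen, and C11-O6 forms between the isocyanate carbon and the acetyl oxygen. C9-O6 drops to a single bond, and N8-C11 drops to a single bond too. The four named atoms make up a ring of four at the saddle point. The product, `C[C:9]12N[N:8]1[C:11](=O)[O:6]2`, is bicyclic. A three-membered ring of one carbon and two nitrogens shares an edge with a four-membered ring that contains the ring oxygen and a carbonyl carbon. C9 is now a carbon with four single bonds: to the methyl group, to both nitrogens and to O6. C11 keeps its double bond to the unlabelled oxygen and stands between N8 and O6. The methyl hydrogens and the hydrogen on nitrogen stay on their atoms.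

`[cH:3]1[cH:1][n:5][cH:14][nH:4]1>>[CH2:1]1[N:5]=[CH:14][NH+:4]=[C-:3]1` is the second reaction. Its reactant is imidazole, `[cH:3]1[cH:1][n:5][cH:14][nH:4]1`, a five-membered ring of three carbons and two nitrogens. Each of the three ring carbons bears one hydrogen, and one of the two nitrogens does. Six atoms are named here: the labelled ring atoms and a hydrogen. C3 is the ring carbon next to N4, and it bears H3. N4 is the ring nitrogen that carries a hydrogen of its own. C1 is the ring carbon beside C3; it bears one hydrogen and is bonded to N5. N5 is the ring nitrogen with no hydrogen. C14 is the carbon between N5 and N4, with one hydrogen. H3 is the hydrogen on C3.

One bond forms and one breaks. C3-H3 breaks and C1-H3 forms: the hydrogen moves from a ring carbon to the adjacent ring carbon. Three of the six named atoms form a ring at the saddle point, and a bond that changes lies outside it. Around the ring, C3-C1 drops to a single bond, N4-C3 rises to a double bond, C1-N5 drops to a single bond, and N5-C14 rises to a double bond. In the product, `[CH2:1]1[N:5]=[CH:14][NH+:4]=[C-:3]1`, C1 is a methylene carbon with two hydrogens, C3 has no hydrogen and carries a formal negative charge, and N4 carries a formal positive charge while keeping its hydrogen. The five-membered ring is still there.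

Now the two drawings together. Each reaction starts from a single molecule and gives a single molecule made of the same atoms. The first reaction turns an open chain into two fused rings; the second reaction keeps the one ring it has. The first reaction joins carbon to nitrogen and carbon to oxygen and leaves every hydrogen on its atom; the second reaction moves a hydrogen between two carbons. The first reaction's product is drawn free of formal charges; the second reaction's product is drawn with a pair of them. The elements differ too: oxygen takes part in the first reaction, and imidazole has none.

Read off the drawings, one or more of the bonds that form or break in the second reaction end at a hydrogen atom, in the first reaction none does; both start from one molecule and end as one.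

The level is ωB97M-V/def2-TZVP on geometries from B3LYP-D3(BJ)/def2-SVP in the gas phase throughout; each barrier is counted from the minimum at the reactant end of the path. Zero-point and thermal terms come from a frequency calculation at B3LYP-D3(BJ)/def2-SVP, at 298.15 K. The first reaction's barrier in kcal/mol: electronic energy 58.2; with zero-point energy 57.3; enthalpy 56.5; free energy (harmonic, 1 atm) 58.2; free energy (low modes after Grimme, 1 M) 58.2. From electronic energy to free energy, the second reaction's barrier in kcal/mol reads 61.7 (electronic energy), 58.8 (zero-point energy added), 58.7 (enthalpy), 58.8 (free energy, harmonic, 1 atm), 58.8 (free energy, low modes after Grimme, 1 M). Moving the standard state from 1 atm to 1 M leaves both free-energy barriers as they are: in each reaction one species goes in and one saddle point comes out. Apart from the standard state, the last step moves the first reaction's barrier by about -0.1 and the second's by about 0.0 kcal/mol: the low modes' treatment after Grimme.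

Back to the ring closure and the hydrogen shift: zero-point energy shifts the second reaction's barrier by -2.9 and the first reaction's by -0.9 kcal/mol; 2.0 kcal/mol lies between the two steps, and the lower one is the second reaction's. Counting bonds to hydrogen off the drawings gives three on the methyl group and one on nitrogen in the open chain, three on ring carbons and one on nitrogen in imidazole; the first reaction has four modes above 2,500 cm-1 in the reactant and four at the saddle point; the second has four and three; in both the first count equals the number of bonds to hydrogen atoms; C3-H3, the one bond to hydrogen that breaks in the second reaction, stands beside one such mode that is missing at its saddle point; the first reaction has no bond to hydrogen that breaks and keeps every such mode. C3-H3 is the bond that breaks in the hydrogen shift, and the first reaction's zero-point step has -0.2 from the modes above 2,500 cm-1 and -0.7 kcal/mol from all other modes together, the second's -4.8 and +1.9 kcal/mol: the part of the modes above 2,500 cm-1 is the lower in the second reaction, by 4.6 kcal/mol. For the pair drawn above, a ring closure among heavy atoms beside a hydrogen shift, the zero-point step is the lower where a hydrogen is among the atoms whose bonds form or break, as in 79 of 100 pairs of this kind. The modes above 2,500 cm-1 are the stretches of the bonds to hydrogen; in the second reaction the hydrogen whose bond breaks has no such stretch at the saddle point, and that stretch's zero-point energy comes off the barrier. In the open chain the changing bonds join four heavy atoms into a ring: -0.9 kcal/mol is the first reaction's zero-point step; the 2,894 reactions from one molecule with no hydrogen among the atoms whose bonds form or break, whose changing bonds close a ring of four, have a median of -1.9, with the first tenth at -3.3 and the last at -0.8 kcal/mol: it lies between the two tenths. Imidazole passes a hydrogen from one ring carbon to the adjacent one, and among the 830 reactions from one molecule, where a hydrogen goes from carbon to carbon, the zero-point step has a median of -3.7 and its first and last tenth at -5.2 and -2.7 kcal/mol: the second reaction's, -2.9 kcal/mol, lies between these two tenths. With the ring closure and the hydrogen shift side by side, the second reaction's barrier is the higher by 3.5 kcal/mol in electronic energy; in free energy (low modes after Grimme, 1 M) no more than 1.0 kcal/mol lies between the two.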